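The step under discussion is drawn as `C([CH:6]=[CH2:5])N(c1[c:4]c(sc1C(=O)OC)C(C)(C)C)C(=O)Nc1ccc(cc1)C(F)(F)F>>C(=O)(OC)c1c2[c:4]([CH2:5][CH:6]CN2C(=O)Nc2ccc(C(F)(F)F)cc2)c(s1)C(C)(C)C`. C4 is a carbon of the thiophene ring and carries the unpaired electron as drawn. One neighbour of C4 in the ring bears the tert-butyl group. The other neighbour bears a nitrogen, and the ester group stands on the next ring carbon, beside the sulfur. That nitrogen carries two substituents: the urea carbonyl, whose other nitrogen holds a phenyl ring with a trifluoromethyl group para to it, and the allyl group. In the allyl group a methylene joins the nitrogen to C6, and C6 is double-bonded to the terminal C5, which bears only hydrogens.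

What happens here is a closure of a six-membered ring by an aryl radical at an allyl group.

C5-C4 is the new bond, and no bond is drawn as breaking. C5-C6 becomes a single bond, and in the product the unpaired electron is drawn on C6.

Two questions about geometry arise. How far apart are C5 and C4 at the saddle, and what has become of the double bond there? The computed structure has C5-C4 of length 2.35 Å at the saddle point, alongside C5-C6 measuring 1.34 Å at the saddle. For comparison, the drawn double bond appears as C5-C6 measuring 1.32 Å at the reactant end. Two bonds of the new ring appear as C5-C4 measuring 1.51 Å at the path's end and C5-C6 measuring 1.49 Å at the product end.

What is the barrier, and where does the step finish? For the energies, barriers count from the starting minimum, in gas-phase electronic energy. Behind both energies and geometries stands OrbMol v2, which is a neural network potential. This step has a barrier of 3.1 kcal/mol. The calculation closes the account with a -39.4 kcal/mol reaction energy between the two end minima. The path was traced from a single starting conformer. The potential mimics ωB97M-V in def2-TZVPD.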